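Bonds to make and break, as drawn in `CCO[c:9]1nc[cH:8][n:7][n:6]1.c1cc(C[C:1]#[CH:5])co1>>CCO[c:9]1nc[cH:8][c:1](Cc2ccoc2)[cH:5]1.[N:7]#[N:6]`: C9-C5 and C8-C1 form, C9-N6 and N7-C8 break. The step drawn here, read from left to right, is a Diels-Alder reaction of a triazine or pyridazine with an alkyne in which dinitrogen leaves in the same kinetic step. From the saddle point the path followed at this level leads down to the aromatic ring and dinitrogen; at the bicyclic adduct's geometry, far below the saddle point, it crosses a nearly flat shelf, falling only a little, without stopping at a minimum: on this path cycloaddition and loss of dinitrogen are one step.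

Partner one, `CCO[c:9]1nc[cH:8][n:7][n:6]1`, is a six-membered triazine ring of three nitrogens and three carbons. N6 and N7 are neighbours in it, and the two reacting carbons, C9 and C8, stand opposite each other across the ring. C9 carries an ethoxy group and is bonded to N6 and to an unlabelled ring nitrogen. C8 carries a hydrogen and is bonded to N7 and to an unlabelled ring carbon. Those two unlabelled atoms link C9 and C8 on the far side of the ring.

Partner two, `[CH:5]#[C:1]Cc1ccoc1`, is a terminal alkyne. C5 is its end carbon, with one hydrogen; C1 is the inner carbon, and a methylene group ties it to a furan ring, at a ring carbon that has no bond to the oxygen. As drawn, C5 meets the ethoxy-bearing C9, and C1 meets the hydrogen-bearing C8.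

New in `CCO[c:9]1[cH:5][c:1](Cc2ccoc2)[cH:8]cn1` is a six-membered pyridine ring, closed by C9-C5 and C8-C1. C9 now bears the ethoxy group, C5 and C8 a hydrogen each, and C1 the furan-bearing methylene group. C5-C1, a triple bond in the alkyne, is now a ring bond. N6 and N7 leave as `[N:7]#[N:6]`, with N6-N7 as its triple bond.

Counted from the separated molecules: electronic energies, gas phase, geometries from B3LYP-D3(BJ)/def2-SVP throughout. 25.7 kcal/mol at M06-2X/def2-TZVP, 24.9 kcal/mol at ωB97M-V/def2-TZVP: this step's barrier moves by -0.8 kcal/mol between the two. In its class 296 steps are computed alike, median move -0.5 kcal/mol; eight of ten are found in the span from -1.0 kcal/mol to -0.1 kcal/mol: this step lies inside that span. In the median the class hardly moves, by -0.5 kcal/mol: what matters is the allowance; for a next step of this class computed alike, add the class's median to its barrier at M06-2X/def2-TZVP and allow 0.5 kcal/mol either way for the barrier at ωB97M-V/def2-TZVP: eight of ten or more of the steps counted came within the allowance. 0.8 kcal/mol is this step's miss with nothing added, 0.3 kcal/mol its miss with the median added (25.7 kcal/mol gives 25.2 kcal/mol, against 24.9 kcal/mol at ωB97M-V/def2-TZVP); the second is within the allowance. This step is one of the 296 steps counted.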